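Let us put `CCOCCO` on the board and read it as drawn, in its labelled form `OC[CH2:6][O:4][CH2:7][CH3:9]`. The ether oxygen O4 sits between two carbons. On one side is C6, a methylene that carries H6 and is joined to the carbon bearing the hydroxyl group. On the other side is C7, the methylene of the ethyl group, and C7 holds the terminal methyl carbon C9. The whole step is `OC[CH2:6][O:4][CH2:7][CH3:9]>>OC[CH:6]=[O+:4][CH2-:7].[CH4:9]`.

What has to happen is plain from the two sides of the arrow. C9-C7 breaks and the methyl group departs. C6-H6 breaks, and C9-H6 forms, which gives methane, `[CH4:9]`. What stays is `[CH2-:7][O+:4]=[CH:6]CO`, drawn with a double bond from C6 to a positively charged O4 and with a negative charge on C7. At the saddle point the reacting atoms H6, C6, O4, C7 and C9 form a ring of five atoms.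

The saddle point and the minima on both sides of it are optimised at B3LYP-D3(BJ)/def2-SVP, and every other level we look at is a single point on those structures. Now we need a convention for the energies: unless something else is named, an energy here is an electronic energy at B3LYP-D3(BJ)/def2-SVP in the gas phase, and a barrier is counted from the minimum at the reactant end of the path.

Our questions are these. How high is the climb to that five-membered ring? How much does the number move when we keep the structures and change the level? Which way does each change go?

We take the shifts before the barriers, and we start with the level that keeps the basis set. The calculation says that, set against B3LYP-D3(BJ)/def2-SVP, B3LYP/def2-SVP//B3LYP-D3(BJ)/def2-SVP moves the barrier, counted from the minimum at the reactant end of the path, by 0.3 kcal/mol, which counts as about the same, both in electronic energy in the gas phase. Next comes the second level in our order, and here, set against B3LYP-D3(BJ)/def2-SVP, M06-2X/def2-TZVP//B3LYP-D3(BJ)/def2-SVP raises the barrier, counted from the minimum at the reactant end of the path, by 7.4 kcal/mol, both in electronic energy in the gas phase. For the third level the calculation finds that, set against B3LYP-D3(BJ)/def2-SVP, ωB97M-V/def2-TZVP//B3LYP-D3(BJ)/def2-SVP raises the barrier, counted from the minimum at the reactant end of the path, by 7.2 kcal/mol, both in electronic energy in the gas phase.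

With the shifts on the board we can write the barriers beside them, in the same order of levels. The calculation finds that, keeping the structures of the saddle point and of the minima on both sides as B3LYP-D3(BJ)/def2-SVP gave them, the barrier in electronic energy above the minimum at the reactant end of the path in the gas phase is 92.0 kcal/mol at B3LYP-D3(BJ)/def2-SVP, 92.3 kcal/mol at B3LYP/def2-SVP, 99.5 kcal/mol at M06-2X/def2-TZVP and 99.2 kcal/mol at ωB97M-V/def2-TZVP.

The reaction energies get a corner of their own. At the geometry's own level the calculation gives a reaction energy in electronic energy between the minima at the two ends of the path at B3LYP-D3(BJ)/def2-SVP in the gas phase that comes to 68.2 kcal/mol. The next entry is a reaction energy in electronic energy between the minima at the two ends of the path at B3LYP/def2-SVP//B3LYP-D3(BJ)/def2-SVP in the gas phase that comes to 66.9 kcal/mol. Then we write down a reaction energy in electronic energy between the minima at the two ends of the path at M06-2X/def2-TZVP//B3LYP-D3(BJ)/def2-SVP in the gas phase that comes to 75.5 kcal/mol. The final entry the calculation gives is a reaction energy in electronic energy between the minima at the two ends of the path at ωB97M-V/def2-TZVP//B3LYP-D3(BJ)/def2-SVP in the gas phase that comes to 76.5 kcal/mol.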